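Notes to self: start at the reactant end of the path, before any bond has started to change. The whole step as drawn: `CO[Si](OC)(OC)[C@H:7]([CH:2]=[CH2:1])[O:9][C:6]#[N:5]>>CO[Si](OC)(OC)/[CH:7]=[CH:2]\[CH2:1][N:5]=[C:6]=[O:9]`. The step drawn here, read from left to right, is a [3,3]-sigmatropic rearrangement of an allylic cyanate or thiocyanate to an isocyanate or isothiocyanate.

In the reactant, C7 is a stereocentre, drawn with a definite configuration. It carries four things: a hydrogen, the trimethoxysilyl group, the oxygen O9, and the vinyl group made of C2 and C1. The carbon that bears the cyanate oxygen is therefore also the carbon that bears silicon. O9 is joined to C7 and to C6, and C6 is triply bonded to the terminal nitrogen N5. C2 has one hydrogen and a double bond to C1, and C1 is a plain methylene end with two hydrogens. Nothing but hydrogen sits on C1 or C2 themselves; the silyl group sits next to C2, on C7. Neither end of the step carries a formal charge.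

Now the bookkeeping. One bond forms: N5-C1, the new bond from the nitrogen of the cyanate to the methylene end. One bond breaks: O9-C7, which takes the cyanate oxygen off the carbon bearing silicon. The other four bonds change order. C6-O9 rises to a double bond. N5-C6 drops to a double bond. C7-C2 rises to a double bond. C2-C1 drops to a single bond. At the saddle point the reacting atoms C1, C2, C7, O9, C6 and N5 form a ring of six atoms.

At the product end, N5, C6 and O9 make up the isocyanate group, with C6 carrying two double bonds and no hydrogen. That group hangs on C1, which is still a methylene and is now bonded to N5 and C2. C7 has lost O9 and is no longer a stereocentre. It keeps its hydrogen and the silyl group, and the new C7-C2 double bond is drawn with the silyl group and C1 cis across it. Silicon and its three methoxy groups are the same at both ends, and the bond from silicon to C7 stays in place throughout.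

A bond's progress is the share made of its change in Wiberg bond order from end to end of the path; the energies, electronic, in the gas phase, at B3LYP-D3(BJ)/def2-SVP, count from the minimum at the reactant end of the path. The step has a barrier of 10.2 kcal/mol and a reaction energy of -34.1 kcal/mol. The saddle point has N5-C1 at 2.54 Å (bond order 0.15) and O9-C7 at 2.03 Å (bond order 0.35). 36%: so far, on the mean, the two forming and breaking bonds have come at the saddle point; over 162 steps of the class, computed alike, the median is 38%, and the middle eight tenths run from 34% to 41%: this step lies inside that span. Of these steps the half with a reaction energy of -29.8 kcal/mol or under has its saddle points at a median of 36%, the other half at 40%: in this class the bonds have come less far at the saddle points of the more downhill steps; this step is of the more downhill half. Its class beside two others computed alike, in the order of their median reaction energies; each gives that median and the median of how far the bonds have come at the saddle points: 223 steps of the kind a 1,3-dipolar cycloaddition of a nitrone to an alkyne: -43.3 kcal/mol, 31%; this step's own class, 162 steps: -29.8 kcal/mol, 38%; 128 steps of the kind a loss of dihydrogen from a five-membered ring (a 1,4-elimination across the ring): +10.1 kcal/mol, 47%. In this step's class the bonds have come within 4 points of the class's median in eight of ten or more of the steps: so much to allow for on a next step of the class; less far the more downhill that next step is.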